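`O=[C:4]=[CH:2]Cl.C1CC1[CH:3]=[O:5]>>O=[C:4]1[C@@H:2](Cl)[C@H:3](C2CC2)[O:5]1`

`O=[C:4]=[CH:2]Cl.CC(C)[CH:3]=[O:5]>>CC(C)[C@@H:3]1[C@@H:2](Cl)[C:4](=O)[O:5]1`

As drawn, from left to right, either reaction is a [2+2] cycloaddition of a ketene with a carbonyl compound to a beta-lactone.

The single change between the two structures is the group on C3: a cyclopropyl group in the cyclopropyl member, an isopropyl group in the isopropyl member. Both members start from the same ketene, which has a hydrogen and a chlorine atom on C2 and a central carbon, C4, doubly bonded to C2 and to an oxygen atom. The second molecule in each member is an aldehyde, whose carbonyl carbon C3 carries a hydrogen and the varied group and is doubly bonded to O5. Two bonds form, C2-C3 and C4-O5. C2-C4 drops to a single bond, and so does C3-O5. The varied group stands directly on an atom that gains a bond. Each product is a beta-lactone, a four-membered ring of three carbons and one oxygen. Its ring runs through C2, C3, O5 and C4, with the chlorine atom on C2 and a carbonyl oxygen on C4.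

The energies in both media rest on the geometries optimised in the gas phase; the kind of energy and the level stay the same throughout: electronic energy, at B3LYP-D3(BJ)/def2-SVP; at 1.0 kcal/mol or less a gap counts as too close to call; a barrier means, for both members, the height above the separated molecules.

In the gas phase, the cyclopropyl member has a barrier of 11.5 kcal/mol and the isopropyl member one of 12.5 kcal/mol; the gap, 1.0 kcal/mol, is too close to call.

The cyclopropyl member comes to a barrier of 8.0 kcal/mol in a conductor-like polarizable continuum model of acetonitrile, the isopropyl member to one of 11.6 kcal/mol; between the two lies a gap of 3.6 kcal/mol, the cyclopropyl member being the lower.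

Between the gas phase and the conductor-like model of acetonitrile the two barriers move by -3.5 kcal/mol (the cyclopropyl member) and -0.9 kcal/mol (the isopropyl member); the gap between the two, counted as the isopropyl member's barrier less the cyclopropyl member's, changes from +1.0 kcal/mol to +3.6 kcal/mol, by 2.6 kcal/mol.

Across 455 counted pairs of 355 reactions in this class, 0.9 kcal/mol is the median size of a barrier's move and 0.7 kcal/mol that of a gap's; eight of ten gaps move by 1.5 kcal/mol or less; the order that is called in the gas phase, in 332 pairs, stands in the conductor-like model of acetonitrile in 306, is turned round in 5 and is too close to call in 21; the count takes in this pair too.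

With a further pair of the class in view, carry the gap over from the gas phase to the conductor-like model of acetonitrile unchanged and allow 1.5 kcal/mol, which covers eight cases of ten; a single barrier moves further, though by less than twice as much: 0.9 kcal/mol in the median against 0.7 kcal/mol; how true the continuum model is lies outside these numbers.

Worked on this pair: a move of 2.6 kcal/mol, beyond the allowance of 1.5 kcal/mol; too close to call in the gas phase, the pair's order is called in the conductor-like model of acetonitrile: the cyclopropyl member has the lower barrier.

How often such an estimate holds was counted on some computed cases of the class; for further cases it may hold less often.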